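A: Begin with what the forecaster could see. It had the two drawn structures, `[H]/[N:8]=[C:2](\C)[C:3](=O)[O:6]N` and `CC1(ON)NC1=O`, the list of bonds that change, and the method and medium. It saw no number of the calculation.

B: Read the structures for me.

A: In the open chain, C2 carries a methyl group and is double-bonded to N8. C2 is also joined to C3, the carbonyl carbon, and C3 holds O6, whose other neighbour is an amino nitrogen. In the product N8, C2 and C3 make a ring. C3-N8 forms, C2-O6 forms, C3-O6 breaks.

B: How did the forecaster get from there to a barrier?

A: The forecaster reasoned that conjugation between the imine and the ester carbonyl would be given up as C2 becomes saturated. It reasoned that an oxygen shift across a carbon-carbon bond with ring closure in the same step should need a tightly organised arrangement with poor overlap. It thought that nothing in the medium could assist. A barrier above that of ordinary additions was what it expected.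

B: And the look of the saddle point?

A: The forecaster judged the step to be endothermic, so it expected a late transition state. It pictured O6 as close to bridging C2 and C3. The new bond to C2 should, in its reasoning, be the shorter of the two and the old bond to C3 the longer.

B: Then the geometry. Where does O6 stand with respect to C2?

A: The optimised saddle point has C2-O6 at 1.99 Å at the transition state. The forecast of 1.85 Å for C2-O6 was 0.14 Å too short, which counts as a hit.

B: The old bond next.

A: The same structure shows C3-O6 at 1.80 Å. For this distance, the forecast of 1.95 Å for C3-O6 was 0.15 Å too long, which counts as a hit. But the guess that the new bond would be the shorter of the two does not hold: C2-O6 is longer than C3-O6.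

B: What moves in the imaginary mode?

A: There is a single imaginary frequency of 519i cm-1, and C3-O6 makes up 67% of the stretching of the three forming and breaking bonds in the imaginary mode.

B: How far have the bonds come? Define your terms.

A: A word on terms: by bond order is meant the Wiberg bond order in the IAO basis, by charge the IAO charge, at B3LYP-D3(BJ)/def2-SVP. On that measure C3-N8 has covered 61% of the way to its product bond order at the transition state, and C2-O6 has covered 33% of the way to its product bond order. For the bond that breaks, C3-O6 has covered 66% of the way to its product bond order.

B: And the mean of the three?

A: On average the three forming and breaking bonds stand at 53% of their change in bond order. As to the position of the saddle point, the blind forecast that the transition state would be late does not hold: the saddle point is central.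

B: That leaves the energy. State the convention.

A: For the energies, what follows is electronic energy at ωB97M-V/def2-TZVP on geometries from B3LYP-D3(BJ)/def2-SVP in the gas phase wherever nothing else is named, with each barrier counted from the minimum at the reactant end of the path. The climb from the open chain comes out as a barrier of 81.5 kcal/mol in electronic energy above the minimum at the reactant end of the path at ωB97M-V/def2-TZVP//B3LYP-D3(BJ)/def2-SVP in the gas phase.

B: Against the estimate?

A: The blind forecast of 52.0 kcal/mol for the barrier in electronic energy above the minimum at the reactant end of the path at ωB97M-V/def2-TZVP//B3LYP-D3(BJ)/def2-SVP in the gas phase was 29.5 kcal/mol too low.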